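Student: How does this ring take up the acrylate, and how high is the climb?

Tutor: Let us go one structure at a time, starting with what sits on the reacting atoms. The ring of `[cH:1]1[cH:4][n:2][n:7][cH:11][n:9]1` has six atoms, three of them nitrogen, and it carries nothing but hydrogen. C4 sits between C1 and N2. C11 sits between the two nitrogens N7 and N9. C1 lies between C4 and N9 and takes no new bond. In `[CH2:5]=[CH:8]C(=O)OC(C)(C)C` the double bond runs from C8 to C5: C8 bears the tert-butyl ester group, and C5 is the methylene end. The reaction as drawn is `[cH:1]1[cH:4][n:2][n:7][cH:11][n:9]1.CC(C)(C)OC(=O)[CH:8]=[CH2:5]>>CC(C)(C)OC(=O)[C@@H:8]1[C@H:4]2[CH:1]=[N:9][C@H:11]([N:7]=[N:2]2)[CH2:5]1`.

The step drawn here, read from left to right, is a Diels-Alder reaction of an azine with an alkene.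

Two bonds form, C4-C8 and C11-C5. C8-C5 drops to a single bond. N2-N7 rises to a double bond, and so does C1-N9.

Before any numbers, ask what one would expect from these structures. One would expect a poorly matched pair, since both the ring and the acrylate should be short of electrons. The forecaster concluded that the barrier should stand appreciably above that of an electron-rich partner. The forecaster reasoned that the ester group on C8 would retard attack at that carbon, so that C11-C5 should change before C4-C8. The transition state should be central, and the path should run in one stage.

Now we follow the path from the reactant end. For the energies, barriers are counted from the complex of the two partners; unless something else is named they are given in electronic energy, in the gas phase, at B3LYP-D3(BJ)/def2-SVP. The bond orders are of Wiberg's kind, in the IAO basis and the charges are IAO charges. Watch C4-C8 and C11-C5 along the way: at 2% of the stretch of the path in which the bonds change the electronic energy at B3LYP-D3(BJ)/def2-SVP in the gas phase is 7.2 kcal/mol above the complex of the two partners, with C4-C8 at 2.69 Å (bond order 0.05), C11-C5 at 2.58 Å (0.06).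

How high is the climb from the complex? The calculation gives a 22.8 kcal/mol barrier in electronic energy above the complex of the two partners at ωB97M-V/def2-TZVP//B3LYP-D3(BJ)/def2-SVP in the gas phase. Beside it stands a 20.7 kcal/mol barrier in electronic energy above the complex of the two partners at B3LYP-D3(BJ)/def2-SVP in the gas phase. As to this barrier, the blind forecast of 26.0 kcal/mol for the barrier in electronic energy above the complex of the two partners at B3LYP-D3(BJ)/def2-SVP in the gas phase was 5.3 kcal/mol too high.

Where does the transition state lie? The transition state comes at 53% of the stretch of the path in which the bonds change. The blind forecast that the transition state would be central holds: judged by how far the bond changes have come at the transition state, 43% on average (under 40% early, over 60% late), the transition state is central; the per cent of the stretch says where it lies on the way, which is another measure.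

Does the path pass through any stop on the way? The blind forecast that the path would run in one stage holds: the path has a single stage.

And do the two new bonds change together or one after the other? C4-C8 reaches half of its change at 62% of the stretch of the path in which the bonds change, and C11-C5 reaches half of its change at 55% of that stretch. The blind forecast that C11-C5 would change before C4-C8 along the path has the numbers leaning for it: they put C11-C5 ahead, though not by enough on every measure for a firm call.

Return to C4-C8 and C11-C5 at the transition state: at 53% of the stretch of the path in which the bonds change the electronic energy at B3LYP-D3(BJ)/def2-SVP in the gas phase is 20.7 kcal/mol above the complex of the two partners, with C4-C8 at 2.20 Å (bond order 0.36), C11-C5 at 2.04 Å (0.45).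

At 53% of that stretch the path is not yet at its end: the energy there lies 27.8 kcal/mol above the minimum at the product end of the path. In the calculation the step has a reaction energy of -7.1 kcal/mol in electronic energy between the minima at the two ends of the path at B3LYP-D3(BJ)/def2-SVP in the gas phase. For steps of this kind the more reliable ωB97M-V/def2-TZVP puts the reaction energy about 6 kcal/mol lower than B3LYP-D3(BJ)/def2-SVP does, which would make it about -13 kcal/mol for this step.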